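`O=Cc1cccc[c:6]1[N+:9]#[C-:8]`

A: Start at C6, a carbon of the benzene ring. It carries the isocyano group through N9, and the ring carbon next to it carries a formyl group.

B: Which atom of the isocyano group is the outer one?

A: C8. N9 stands between C6 and C8, and the triple bond of the group ends on C8. As drawn, N9 bears a formal plus and C8 a formal minus.

B: And the other side of the arrow?

A: The whole step runs `O=Cc1cccc[c:6]1[N+:9]#[C-:8]>>O=Cc1cccc[c:6]1[C:8]#[N:9]`. On the right, C8 stands on C6 and N9 is the outer atom, so the group on the ring is a cyano group.

B: What stays as drawn?

A: The benzene ring has six carbons on both sides of the arrow, and four of them carry hydrogen. The formyl group stays on its ring carbon, and none of its bonds changes.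

B: And the formal charges?

A: They are gone on the right: C8 and N9 are both neutral there. The triple bond between these two atoms is drawn on both sides.

B: So how many bonds change?

A: Two. C6-N9 breaks and C6-C8 forms, in the same step. Left and right hold the same atoms, so the two structures are isomers.

B: So C8, the outer atom on the left, has to end up bonded to the ring?

A: Yes. On the left, N9 is the atom bonded to C6; on the right, C8 is.

B: What does this step cost?

A: Energies are electronic, at B3LYP-D3(BJ)/def2-SVP; the barrier is counted from the minimum at the reactant end of the path; each number in a solvent rests on single points at the gas-phase geometries and is set against the gas phase; 0.5 kcal/mol or less counts as about the same.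

B: The step to put a figure on is the exchange of N9 for C8 on C6.

A: For that rearrangement the calculation finds a barrier of 42.3 kcal/mol in the gas phase.

B: C6 is the carbon that changes partners.

A: With the conductor-like model, acetonitrile raises the barrier by 0.7 kcal/mol; toluene raises it by 0.4 kcal/mol: the second counts as about the same as in the gas phase.

B: C8 and N9 share a triple bond in both end structures.

A: With SMD, acetonitrile lowers the barrier by 0.1 kcal/mol; toluene lowers it by 0.1 kcal/mol: both count as about the same as in the gas phase.

B: Between the conductor-like model and SMD the barrier differs most for acetonitrile: by 0.8 kcal/mol, SMD's being the lower.

A: The charges are IAO charges.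

B: The labelled atoms are C6, the ring carbon next to the one bearing the formyl group, and C8 and N9 of the isocyano group; at them C6-C8 forms and C6-N9 breaks.

A: At the transition state the labelled atoms bear about as much charge, signs aside, as at the reactant end of the path.

B: Of every 100 steps computed alike whose labelled atoms bear about as much charge, signs aside, at the transition state, acetonitrile in the conductor-like model lowers the barrier in 51, leaves it about the same in 33 and raises it in 16: this step is one of the 16 with the higher barrier; in SMD acetonitrile leaves this step's barrier about the same.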